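What has to happen for the ring in `C[C@H:7]1[CH:8]=[C:5](c2cccc(Cl)c2)[CH2:9][N:3]=[N:1]1>>C/[CH:7]=[CH:8]/[C:5](c1cccc(Cl)c1)=[CH2:9].[N:3]#[N:1]` to fall apart, and how high is the barrier?

Start with the bonds. No bond has to be made between atoms that are apart in the reactant; two have to be broken, C7-N1 and C9-N3. These are the two carbon-nitrogen bonds of the ring, one on each side of the nitrogen pair.

Take the ring as drawn and walk round it. C7 carries a methyl group and one hydrogen, and it is the stereocentre of the molecule. Next to it stands C8, with one hydrogen, doubly bonded to C5, which carries the chlorophenyl group. C5 is joined to C9, a methylene carbon, and C9 is joined to N3. N3 is doubly bonded to N1, and N1 is joined to C7, which completes the six-membered ring.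

Now count what the two breaks leave behind. Each nitrogen gives up its bond to carbon, and the pair leaves as `[N:3]#[N:1]`: N3-N1 rises to a triple bond. On the carbon side, a chain of four atoms remains: C7, C8, C5 and C9. C7 and C9 each give up a bond to nitrogen, and each takes up a double bond to its neighbour: C7-C8 rises to a double bond, and C5-C9 rises to a double bond. The double bond between C8 and C5 has to give way, and C8-C5 drops to a single bond. The result is the diene `[CH2:9]=[C:5](/[CH:8]=[CH:7]/C)c1cccc(Cl)c1`, with the methyl group on C7, a methylene end at C9 and the chlorophenyl group on C5. The C7-C8 double bond is drawn trans, and the stereocentre at C7 is gone. What remains to ask is how high the barrier of this step is.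

Each number in a solvent rests on single points at the gas-phase geometries, in electronic energy at B3LYP-D3(BJ)/def2-SVP, and is set against the gas phase; the barrier is counted from the minimum at the reactant end of the path; up to 0.5 kcal/mol counts as about the same. The calculation finds a barrier of 9.0 kcal/mol in the gas phase for the loss of dinitrogen from the ring. With the conductor-like model, acetonitrile raises the barrier by 1.8 kcal/mol; toluene raises it by 1.0 kcal/mol. With SMD, acetonitrile raises the barrier by 2.3 kcal/mol; toluene raises it by 1.2 kcal/mol. The conductor-like model and SMD lie within 0.5 kcal/mol of each other in the barrier, for each solvent. Charges are IAO charges. The labelled atoms are the ring atoms as drawn, C7, C8, C5, C9, N3 and N1: C7-N1 and C9-N3 break, C7-C8 rises to a double bond, C5-C9 rises to a double bond, C8-C5 drops to a single bond and N3-N1 rises to a triple bond. Signs aside, the labelled atoms bear about as much charge at the transition state as at the reactant end of the path. In every 100 steps computed alike whose labelled atoms bear about as much charge, signs aside, at the transition state, acetonitrile in the conductor-like model lowers the barrier in 51, raises it in 16 and leaves it about the same in 33: this step belongs to the 16 with the higher barrier; in SMD acetonitrile raises this step's barrier.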